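I start from the drawing: `c1ccc([N-:1][N+:9]#[CH:3])cc1.COC[C:2]#[CH:6]>>COC[c:2]1[cH:3][n:9][n:1](-c2ccccc2)[cH:6]1`. The forecaster thought at once that this step should release a great deal of energy. The step drawn here, read from left to right, is a 1,3-dipolar cycloaddition of a nitrile imine to an alkyne. Partner A is `[CH:3]#[N+:9][N-:1]c1ccccc1`, which bears N1, C3 and N9, and partner B is `[CH:6]#[C:2]COC`, which bears C2 and C6.

I read off the atoms. N1 carries the phenyl group and is drawn with a negative charge. N9 is drawn with a positive charge and carries nothing else. C3 carries one hydrogen and is drawn triply bonded to N9. In partner B, a triple bond joins C2 and C6. C2 carries the methoxymethyl group. C6 is the terminal alkyne carbon. C3-C2 forms. N1-C6 forms. A ring of five atoms closes: N1, N9, C3, C2 and C6. The phenyl group stays on N1. The methoxymethyl group stays on C2. C3 and C6 each keep their hydrogen. The product has no triple bond left.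

I commit to that reading and go back to the forecaster's line of thought. The forecaster reasoned that two new bonds and the new ring would outweigh the loss of one alkyne pi bond and of the pi system of the dipole. It reasoned that such an exothermic step should reach its transition state early, with both forming bonds still long. The forecaster judged the carbon end of the dipole to be the more reactive terminus. C3-C2 should then be the shorter forming bond, and N1-C6 should be noticeably longer. The forecaster assumed that the methoxymethyl group would polarise the alkyne only weakly. The forecaster pictured the barrier as coming largely from the bending of the linear dipole toward the ring geometry, with favourable frontier overlap paying part of it back.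

Now I go to the calculation. I will ask three things of it: how long, how advanced, how high. I take the saddle point first. What kind of point is it? The calculated structure has a single imaginary frequency of 354i cm-1. The path has a single stage.

How long is C3-C2 there? The optimised structure has a C3-C2 distance of 2.31 Å at the transition state. The forecast of 2.25 Å for C3-C2 came out 0.06 Å too short, which counts as a hit.

I move to the second forming bond. Here the calculation has an N1-C6 distance of 2.44 Å. The forecast of 2.45 Å for N1-C6 came out 0.01 Å too long, which counts as a hit.

I want the product end for scale. There I find a C3-C2 distance of 1.42 Å at the product end of the path and an N1-C6 distance of 1.37 Å.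

Next I ask how much bond exists at the saddle point. The charges are IAO charges and the bond orders are of Wiberg's kind, in the IAO basis, at B3LYP-D3(BJ)/def2-SVP. The two new contacts carry a bond order of 0.23 for C3-C2 at the transition state and a bond order of 0.18 for N1-C6. Around the ring I also find a bond order of 1.44 for N9-N1, a bond order of 2.13 for C3-N9 and a bond order of 2.63 for C2-C6.

How far along the way is that? C3-C2 has covered 17% of the way to its product bond order, and N1-C6 has covered 14% of the way to its product bond order. On average the two forming bonds stand at 16% of their change in bond order. The blind forecast that the transition state would be early holds: the transition state is early.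

I note the balance between the pair as well. The two forming bonds show a synchronicity of 0.90 at the transition state. What does the imaginary mode stretch? C3-C2 makes up 79% of the stretching of the two forming bonds in the imaginary mode. N1-C6 makes up 21% of the stretching of the two forming bonds in the imaginary mode.

Now the energy. I need the convention before any figure. What follows is electronic energy at PBE0-D3(BJ)/def2-TZVP on geometries from B3LYP-D3(BJ)/def2-SVP in the gas phase, with each barrier counted from the separated molecules, wherever nothing else is named.

What does it cost to bring the partners to the saddle-point shape, and what do they get back from each other? The 9.9 kcal/mol of electronic energy to distort partner A, the 4.6 kcal/mol of electronic energy to distort partner B and the electronic interaction energy of -9.9 kcal/mol between them add up to the barrier of 4.6 kcal/mol in electronic energy above the separated molecules at B3LYP-D3(BJ)/def2-SVP in the gas phase.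

I look at the orbitals next. Partner A has the HOMO of partner A at -5.9 eV at B3LYP-D3(BJ)/def2-SVP and the LUMO of partner A at -1.5 eV at B3LYP-D3(BJ)/def2-SVP. Partner B has the HOMO of partner B at -7.4 eV at B3LYP-D3(BJ)/def2-SVP and the LUMO of partner B at 0.6 eV at B3LYP-D3(BJ)/def2-SVP. I compare both pairings. The gap from the HOMO of partner A to the LUMO of partner B at B3LYP-D3(BJ)/def2-SVP, 6.5 eV, is larger than the gap from the HOMO of partner B to the LUMO of partner A at B3LYP-D3(BJ)/def2-SVP, 5.9 eV.

What separates the two ends of the step? The calculation arrives at a reaction energy of -112.9 kcal/mol at PBE0-D3(BJ)/def2-TZVP//B3LYP-D3(BJ)/def2-SVP in the gas phase, in electronic energy, between the separate, relaxed molecules of the two sides.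

Does a continuum medium move the barrier? I check two cases. At B3LYP-D3(BJ)/def2-SVP, in electronic energy, a conductor-like polarizable continuum model of acetonitrile in place of the gas phase raises the barrier, counted from the separated molecules, by 1.3 kcal/mol. At B3LYP-D3(BJ)/def2-SVP, in electronic energy, the SMD (solvation model based on density) continuum model of toluene in place of the gas phase moves the barrier, counted from the separated molecules, by 0.2 kcal/mol: the two values count as about the same.

Last comes the barrier itself, across the functionals. Keeping the structures of the saddle point and of the minima on both sides as B3LYP-D3(BJ)/def2-SVP gave them, the barrier in electronic energy above the separated molecules in the gas phase is 4.6 kcal/mol at B3LYP-D3(BJ)/def2-SVP, 6.6 kcal/mol at B3LYP-D3(BJ)/def2-TZVP, 8.0 kcal/mol at ωB97X-D/6-311+G(d,p), 9.5 kcal/mol at ωB97X-D/def2-TZVP and 5.7 kcal/mol at PBE0-D3(BJ)/def2-TZVP. The blind forecast of 10.0 kcal/mol for the barrier in electronic energy above the separated molecules at PBE0-D3(BJ)/def2-TZVP//B3LYP-D3(BJ)/def2-SVP in the gas phase came out 4.3 kcal/mol too high. On the same geometries the more reliable ωB97M-V/def2-TZVP gives this step a reaction energy of -110.5 kcal/mol.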